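Read from the drawn structures, the dipole `[CH:4]#[N+:2][O-:9]` is a linear chain of three heavy atoms: C4 bears a single hydrogen, N2 carries the formal positive charge and O9 the formal negative one. Its partner `[CH2:6]=[C:3](C)CC` is an alkene whose two ends differ. C3 holds a methyl and an ethyl group, whereas C6 is a bare methylene end. In the product `CC[C@:3]1(C)[CH2:6][CH:4]=[N:2][O:9]1` the C4-C6 bond forms and the O9-C3 bond forms, so a ring of five atoms closes, with C3 as its quaternary carbon next to oxygen. The C6-C3 bond drops to a single bond, and the triple bond C4-N2 is drawn double in the product.

The forecaster reasoned that the alkyl groups would help the alkene engage the dipole carbon, and it thought that their presence around C3 would hamper the approaching oxygen. It expected these two influences to cancel roughly. The forecaster judged the unsubstituted dipole to be reactive and cheap to distort, so the climb should be fairly easy. For the reaction energy, the forecaster argued that two sigma bonds would replace two weaker pi bonds and that a stable ring would result; a strongly negative value was therefore expected.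

A convention is needed before any height is quoted: barriers are counted from the separated molecules; unless something else is named they are given in electronic energy, in the gas phase, at ωB97M-V/def2-TZVP//B3LYP-D3(BJ)/def2-SVP. For this saddle point the calculation finds a barrier in electronic energy above the separated molecules at ωB97M-V/def2-TZVP//B3LYP-D3(BJ)/def2-SVP in the gas phase that comes to 14.3 kcal/mol. On the height of the climb, the blind forecast of 12.0 kcal/mol for the barrier in electronic energy above the separated molecules at ωB97M-V/def2-TZVP//B3LYP-D3(BJ)/def2-SVP in the gas phase came out 2.3 kcal/mol too low. The product side comes with a reaction energy of -51.9 kcal/mol in electronic energy between the separate, relaxed molecules of the two sides at ωB97M-V/def2-TZVP//B3LYP-D3(BJ)/def2-SVP in the gas phase. The blind forecast of -42.0 kcal/mol for the reaction energy in electronic energy between the separate, relaxed molecules of the two sides at ωB97M-V/def2-TZVP//B3LYP-D3(BJ)/def2-SVP in the gas phase came out 9.9 kcal/mol too high.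

The same saddle point can be quoted in other kinds of energy. As a start, going from electronic energy to electronic energy with zero-point energy at B3LYP-D3(BJ)/def2-SVP in the gas phase raises the barrier, counted from the separated molecules, by 1.2 kcal/mol. The enthalpy of activation is the difference in heat content between saddle point and reactants, that is, the electronic difference with zero-point and thermal vibrational, rotational and translational terms and the pressure-volume term included. In this case, going from electronic energy to enthalpy at B3LYP-D3(BJ)/def2-SVP in the gas phase moves the barrier, counted from the separated molecules, by 0.4 kcal/mol, which counts as about the same. The step to free energy comes next: going from electronic energy to free energy (harmonic, 1 atm) at B3LYP-D3(BJ)/def2-SVP in the gas phase raises the barrier, counted from the separated molecules, by 11.6 kcal/mol. Changing the standard state yields a barrier in free energy (harmonic, 1 M) above the separated molecules at ωB97M-V/def2-TZVP//B3LYP-D3(BJ)/def2-SVP in the gas phase that comes to 24.0 kcal/mol. With the low modes treated after Grimme, the optimised structures give a barrier in free energy (low modes after Grimme, 1 atm) above the separated molecules at ωB97M-V/def2-TZVP//B3LYP-D3(BJ)/def2-SVP in the gas phase that comes to 26.3 kcal/mol.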